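Which groups sit on or next to the reacting atoms? The step as drawn is `C[N:5](C)[C:8][CH2:9]Oc1ccccc1>>C[N:5](C)/[CH:8]=[CH:9]\Oc1ccccc1`. The step drawn here, read from left to right, is a 1,2-shift of hydrogen in a singlet carbene.

What does C8 carry? As drawn, C8 has two bonds, one to N5 and one to C9, and it bears no hydrogen. N5 carries two methyl groups, and with them it forms a dimethylamino group on C8.

What sits on the neighbouring carbon? C9 bears two hydrogens, H9 and one other, and a phenoxy group, bound through its oxygen. That group ends in a phenyl ring of six carbons. Neither structure carries a formal charge, and reactant and product hold the same atoms.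

Which atom changes its place? Of the two hydrogens on C9, H9 is the one that shifts, and the other stays where it is. In the same step, H9-C9 breaks and H9-C8 forms. The two carbons that share this shift, C9 and C8, are directly bonded to each other.

Which bonds stand the same on both sides? The two bonds from N5 to its methyl groups, the bond from C9 to the phenoxy oxygen and the phenyl ring are untouched in the drawing. N5-C8 is drawn as a single bond in both structures.

What is new in the product? The product is `C[N:5](C)/[CH:8]=[CH:9]\Oc1ccccc1`. C9-C8 rises to a double bond. C8 now bears the former H9 and N5, and C9 bears the phenoxy group and one hydrogen.

Counted from the reactant at its lowest located minimum: electronic energies, gas phase, geometries from B3LYP-D3(BJ)/def2-SVP throughout. This step's barrier reads 23.7 kcal/mol at B3LYP/def2-SVP and 26.2 kcal/mol at B3LYP-D3(BJ)/def2-SVP, a move by +2.5 kcal/mol. The class's own record, 117 steps computed alike: a median move of +0.3 kcal/mol, eight of ten from 0.0 kcal/mol to +1.3 kcal/mol: this step lies over the upper end of that span. A small median move, +0.3 kcal/mol: what counts on a next step of this class computed alike is the allowance, 1.0 kcal/mol around the barrier at B3LYP/def2-SVP with the median added: it held in eight of ten or more of these steps. For this step the sum is 24.0 kcal/mol and the barrier at B3LYP-D3(BJ)/def2-SVP 26.2 kcal/mol: 2.2 kcal/mol apart, outside the allowance; taken as it is, the barrier at B3LYP/def2-SVP misses that at B3LYP-D3(BJ)/def2-SVP by 2.5 kcal/mol; this step is itself among the 117 steps counted.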